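How high is the barrier for the passage of a hydrogen from an aryl carbon to a carboxylate on rhodium in this cation?

`[Rh+2:4]<-1<-2<-3<-4(<-[c]5([c]1([c]2([c]3(C)[c-]45C)C)C)C)(<-[n:1]1c(-c2[cH:6]cccc2)cnnc1Cc1c[nH]c2ccccc12)[O:5]C(C(C)(C)C)=[O:3]>>[Rh+2:4]<-1<-2<-3<-4<-5([c:6]6ccccc6-c6cnnc(Cc7c[nH]c8ccccc78)[n:1]56)(<-[O:5]=C(C(C)(C)C)[OH:3])<-[c]5([c-]4(C)[c]3(C)[c]2(C)[c]51C)C`

The change drawn is a metalation of an aromatic carbon by rhodium, with the proton passed to a bound carboxylate. At the start Rh4 bears pentamethylcyclopentadienyl and pivalate. The pivalate reaches the metal through O5, and O3 is its carbonyl oxygen. A triazine ring also sits on Rh4 through N1. The ring carbon beside N1 carries a phenyl group, whose ortho carbon C6 holds H6, and the ring carbon on the other side of N1 carries an indolylmethyl arm. In the drawing Rh4-C6 and H6-O3 form while C6-H6 breaks. The new bond Rh4-C6 closes a metallacycle through N1. The neural network potential OrbMol v2 gave both geometries and energies.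

The forecaster worked from a note on the starting form, the drawing and the kind of step, with no number in hand. The forecaster took Rh4 for a cationic, electron-poor centre, crowded by the electron-rich ring yet steadied by it, and took O3 as the internal base, the tertiary butyl group making it a slightly stronger base than an acetate. C6 had to swing toward the metal, which in the forecaster's view required the aryl ring to turn out of line with the triazine, and the triazine, a poor donor, left the metal electrophilic enough to activate the carbon-hydrogen bond. Contacts of the indolylmethyl arm with the already organised start were thought likely to be partly lost at the saddle, and the forecaster settled on a barrier of middling height. The exchange of a carbon-hydrogen bond and a strong metal-carboxylate bond for a metal-aryl bond and an oxygen-hydrogen bond looked roughly thermoneutral to the forecaster, and slightly uphill, as the neutral acid left on the metal by its carbonyl oxygen was thought to hold on weakly in the gas phase. The saddle was pictured as fairly late and concerted, with Rh4-C6 almost formed and H6 about midway between C6 and O3.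

OrbMol v2 was fitted to ωB97M-V/def2-TZVPD, and a small network trained at this level on like steps corrected the electronic energies. The complex holds one positive charge, and the counterion was left out. The barrier is counted from the form with a free carboxylate arm, not from the chelate. Energies are gas-phase electronic energy, counted from the first minimum. The step passes through a saddle point 6.8 kcal/mol above the start. The path started from a single starting conformer. For the barrier the forecast came to 17.0 kcal/mol, 10.2 kcal/mol too high. The end lies 9.1 kcal/mol below the start. The profile also holds a return barrier of 15.9 kcal/mol. The guess for end minus start, 3.0 kcal/mol, ended up 12.1 kcal/mol too high.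

In the end form pivalic acid stays on the metal through O5, with the former H6 on O3, and C6 and N1 both sit on Rh4 in the new metallacycle. Rh4-C6 goes from 2.87 Å through 2.23 Å at the saddle point to 2.03 Å. For Rh4-C6 at the transition state the guess, 2.23 Å, equals what was computed. C6-H6 passes from 1.09 Å in the first minimum to 1.33 Å in the transition state. For C6-H6 at the saddle the forecast was 1.36 Å, 0.03 Å too long. At the transition state H6-O3 is 1.32 Å, in the second minimum 0.98 Å. At the transition state the angle C6-H6-O3 comes to 164°. Around the metal, the remaining contacts read as follows. In the first minimum Rh4-O5 is 2.02 Å, at the saddle point 2.09 Å, in the second minimum 2.16 Å. At the saddle point Rh4-N1 reads 2.15 Å; it is 2.16 Å in the first minimum and 2.16 Å in the second minimum. The angle N1-Rh4-C6 goes from 77° in the transition structure to 78° in the second minimum. The angle O5-Rh4-C6 is 101° in the transition structure. Electronic energies hold no zero-point energy, and a hydrogen moves in this step. Only this step of the cycle was calculated.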